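Notes on one change. Both members start from the same alkene, `C[C:2](C)=[CH2:1]`: C2 carries two methyl groups and C1 is a bare methylene end. The partner is a peroxy acid, in one member `CC(C)[C:7](=[O:8])[O:5][OH:10]` with an isopropyl group on C7, in the other `Clc1ccc([C:7](=[O:8])[O:5][OH:10])cc1` with a 4-chlorophenyl group on C7. The whole step as drawn for the isopropyl member: `C[C:2](C)=[CH2:1].CC(C)[C:7](=[O:8])[O:5][OH:10]>>C[C:2]1(C)[CH2:1][O:10]1.CC(C)[C:7]([OH:8])=[O:5]`.

Reading it: O10 ends up bonded to both C1 and C2, so C1-O10 and C2-O10 form and C1-C2 drops to a single bond. O10-H10 breaks, H10-O8 forms and O10-O5 breaks. On the acid side, C7-O8 drops to a single bond and O5-C7 gains double-bond character. The group that changes sits on C7. C7 gains no neighbour and loses none; it is bonded to O5 and O8, and O5 is bonded to O10.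

The forecaster reasoned that the 4-chlorophenyl group would draw density off the peroxy oxygens and make O10 a better electrophile. It reasoned that the same group would stabilise the negative charge building on O5 and O8. The forecaster expected the isopropyl group to give density to the carbonyl and leave O10 a poorer electrophile. The forecaster concluded that the 4-chlorophenyl member should have the lower barrier. The forecaster judged that the gap should be real but not large because the group would sit away from the reacting oxygen.

Convention from here on: unless the sentence names something else, read every energy as electronic energy at ωB97M-V/def2-TZVP on geometries from B3LYP-D3(BJ)/def2-SVP in the gas phase and every barrier as measured from the separated molecules. The blind forecast that the 4-chlorophenyl member would have the lower barrier holds: the barrier in electronic energy above the separated molecules at ωB97M-V/def2-TZVP//B3LYP-D3(BJ)/def2-SVP in the gas phase for the 4-chlorophenyl member, 19.8 kcal/mol, is lower than that for the isopropyl member, 21.8 kcal/mol. On the size of the gap, the blind forecast of 2.0 kcal/mol for the gap by which the 4-chlorophenyl member would lie below the other, both barriers taken in electronic energy above the separated molecules at ωB97M-V/def2-TZVP//B3LYP-D3(BJ)/def2-SVP in the gas phase, came out exactly right, which counts as a hit. Read from the isopropyl member, the barrier in electronic energy above the separated molecules at ωB97M-V/def2-TZVP//B3LYP-D3(BJ)/def2-SVP in the gas phase of the isopropyl member lies 2.0 kcal/mol above that of the 4-chlorophenyl member.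

Now the two transition states, one bond at a time. For how far each bond has come, the bond orders are of Wiberg's kind, in the IAO basis, at B3LYP-D3(BJ)/def2-SVP. C7 holds O5. The bond to ask about now is O10-O5. At the transition state of the 4-chlorophenyl member, O10-H10 is less advanced than O10-O5, and O10-O5 is further along than H10-O8 at the transition state of the 4-chlorophenyl member. At the transition state of the isopropyl member, O10-H10 is less advanced than O10-O5, and at the transition state of the isopropyl member, O10-O5 is further along than H10-O8.

Where does H10 stand at the saddle point, with O10 or with O8? O10-H10 at the transition state of the 4-chlorophenyl member, 1.01 Å, is shorter than H10-O8, 1.64 Å; O10-H10 at the transition state of the isopropyl member, 1.01 Å, is shorter than H10-O8, 1.62 Å.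

And the two bonds to the alkene carbons, C1-O10 at the methylene end and C2-O10 at the carbon with the two methyl groups: how long are they? C1-O10 at the transition state of the 4-chlorophenyl member, 2.07 Å, is shorter than C2-O10, 2.16 Å; C2-O10 at the transition state of the isopropyl member, 2.14 Å, is longer than C1-O10, 2.04 Å. At the transition state of the 4-chlorophenyl member, C1-O10 is further along than O10-H10, and at the transition state of the 4-chlorophenyl member, C2-O10 is further along than O10-H10. At the transition state of the isopropyl member, O10-H10 is less advanced than C1-O10, and at the transition state of the isopropyl member, O10-H10 is less advanced than C2-O10.

Member against member, the two members are about the same in the C1-O10 distance, the C2-O10 distance, the H10-O8 distance, the O10-H10 distance, the O10-O5 distance, the share of its change in bond order that C1-O10 has made, the share of its change in bond order that C2-O10 has made, the share of its change in bond order that H10-O8 has made, the share of its change in bond order that O10-H10 has made and the share of its change in bond order that O10-O5 has made, all at the transition state. The transition state is early in both members.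

Where the path ends, the reaction energy in electronic energy between the separate, relaxed molecules of the two sides at ωB97M-V/def2-TZVP//B3LYP-D3(BJ)/def2-SVP in the gas phase for the isopropyl member, -50.7 kcal/mol, is higher than that for the 4-chlorophenyl member, -52.0 kcal/mol. For the barriers once more, the barrier in electronic energy above the separated molecules at B3LYP-D3(BJ)/def2-SVP in the gas phase for the 4-chlorophenyl member, 9.5 kcal/mol, is lower than that for the isopropyl member, 10.6 kcal/mol.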